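Reacting atoms first, as drawn in `c1ccc([N+:1](=[CH2:8])[O-:6])cc1.COC[C:4]#[N:5]>>COC[C:4]1=[N:5][CH2:8][N:1](c2ccccc2)[O:6]1`. On the left, N1 carries the phenyl ring, the oxygen O6 with its formal negative charge, and the methylene end C8, joined to it by a double bond; N1 itself holds the formal positive charge. On the other partner, C4 carries the methoxymethyl chain and is triple-bonded to N5, and N5 is the bare end, with no substituent. As drawn, C8 reaches N5 and O6 reaches C4. Two bonds form, C8-N5 and O6-C4. C8-N1 drops to a single bond, and N5-C4, drawn triple on the left, is drawn double on the right. The phenyl ring stays on N1, the methoxymethyl chain stays on C4, and the product is a neutral five-membered ring of C4, N5, C8, N1 and O6. The step drawn here, read from left to right, is a 1,3-dipolar cycloaddition of a nitrone to a nitrile.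

At the saddle point the reacting atoms form a ring of five atoms. That saddle point and the minima on both sides were optimised at B3LYP-D3(BJ)/def2-SVP; every other level here is a single point on those geometries. Two things are open. How high is the barrier at the geometry's own level, and what does the reaction energy come to? And how far does each number differ from level to level?

What follows is electronic energy at B3LYP-D3(BJ)/def2-SVP in the gas phase wherever nothing else is named, with each barrier counted from the separated molecules. The calculation gives a 4.3 kcal/mol barrier in electronic energy above the separated molecules at B3LYP-D3(BJ)/def2-SVP in the gas phase. The whole step carries a -32.8 kcal/mol reaction energy in electronic energy between the separate, relaxed molecules of the two sides at B3LYP-D3(BJ)/def2-SVP in the gas phase.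

Now the other levels, one functional after another. ωB97X-D/def2-SVP keeps the basis set of the geometry's level and brings in another functional. Its single points yield a 6.5 kcal/mol barrier in electronic energy above the separated molecules at ωB97X-D/def2-SVP//B3LYP-D3(BJ)/def2-SVP in the gas phase. For the whole step they yield a -38.3 kcal/mol reaction energy in electronic energy between the separate, relaxed molecules of the two sides at ωB97X-D/def2-SVP//B3LYP-D3(BJ)/def2-SVP in the gas phase. Set against B3LYP-D3(BJ)/def2-SVP, ωB97X-D/def2-SVP//B3LYP-D3(BJ)/def2-SVP raises the barrier, counted from the separated molecules, by 2.2 kcal/mol, both in electronic energy in the gas phase.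

The remaining single points put the saddle point at a 9.1 kcal/mol barrier in electronic energy above the separated molecules at M06-2X/def2-TZVP//B3LYP-D3(BJ)/def2-SVP in the gas phase. The balance of the step comes to a -31.2 kcal/mol reaction energy in electronic energy between the separate, relaxed molecules of the two sides at M06-2X/def2-TZVP//B3LYP-D3(BJ)/def2-SVP in the gas phase. Set against B3LYP-D3(BJ)/def2-SVP, M06-2X/def2-TZVP//B3LYP-D3(BJ)/def2-SVP raises the barrier, counted from the separated molecules, by 4.8 kcal/mol, both in electronic energy in the gas phase.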